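`C1O[C@H]1[C@@H:3]1[O:4][CH2:9]1`

Before any energy is trusted, ask where the bonds change. At the saddle point the reacting atoms form a ring of three: C3, H3 and C9. The reactant `C1O[C@H]1[C@@H:3]1[O:4][CH2:9]1` carries two three-membered ether rings joined by a carbon-carbon bond, and only one of them takes part. In that ring C3 holds H3 and is bonded to both O4 and C9. The product `C1O[C@H]1[C-:3]=[O+:4][CH3:9]` keeps the other ring untouched.

What has to happen to get from one drawing to the other? C3-H3 breaks. C9-H3 forms, so the methylene carbon becomes a methyl group on O4. C9-C3 breaks, and the small ring is thereby opened. O4-C3 rises to a double bond, with a formal positive charge drawn on O4 and a formal negative charge on C3. The whole change is written as `C1O[C@H]1[C@@H:3]1[O:4][CH2:9]1>>C1O[C@H]1[C-:3]=[O+:4][CH3:9]`.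

That much can be read from the structures. What they do not tell is the height of the saddle point, and a height means something only with a convention attached. For what comes next, the level is B3LYP-D3(BJ)/def2-SVP in the gas phase and the energies are given in electronic energy, unless something else is named; a barrier is counted from the minimum at the reactant end of the path. The saddle point and the minima on both sides of it were optimised there; every other level is a single point on those geometries.

Two questions are open. How high is the barrier at each of the other levels? How much energy separates the two ends of the path?

On the first question, the calculation gives a barrier of 76.2 kcal/mol in electronic energy above the minimum at the reactant end of the path at B3LYP-D3(BJ)/def2-SVP in the gas phase. With the same basis set, the calculation gives a barrier of 76.5 kcal/mol in electronic energy above the minimum at the reactant end of the path at B3LYP/def2-SVP//B3LYP-D3(BJ)/def2-SVP in the gas phase. The next level in the series gives a barrier of 75.7 kcal/mol in electronic energy above the minimum at the reactant end of the path at M06-2X/def2-TZVP//B3LYP-D3(BJ)/def2-SVP in the gas phase. The fourth level gives a barrier of 74.3 kcal/mol in electronic energy above the minimum at the reactant end of the path at ωB97M-V/def2-TZVP//B3LYP-D3(BJ)/def2-SVP in the gas phase.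

On the second question, the calculation gives a 43.3 kcal/mol reaction energy in electronic energy between the minima at the two ends of the path at B3LYP-D3(BJ)/def2-SVP in the gas phase. Next in the same order of levels comes a 43.6 kcal/mol reaction energy in electronic energy between the minima at the two ends of the path at B3LYP/def2-SVP//B3LYP-D3(BJ)/def2-SVP in the gas phase. Then the calculation gives a 47.0 kcal/mol reaction energy in electronic energy between the minima at the two ends of the path at M06-2X/def2-TZVP//B3LYP-D3(BJ)/def2-SVP in the gas phase. The series closes with a 44.6 kcal/mol reaction energy in electronic energy between the minima at the two ends of the path at ωB97M-V/def2-TZVP//B3LYP-D3(BJ)/def2-SVP in the gas phase.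

How does each barrier stand against that of the geometry's own level? Set against B3LYP-D3(BJ)/def2-SVP, B3LYP/def2-SVP//B3LYP-D3(BJ)/def2-SVP moves the barrier, counted from the minimum at the reactant end of the path, by 0.4 kcal/mol, which counts as about the same, both in electronic energy in the gas phase. Set against B3LYP-D3(BJ)/def2-SVP, M06-2X/def2-TZVP//B3LYP-D3(BJ)/def2-SVP moves the barrier, counted from the minimum at the reactant end of the path, by 0.5 kcal/mol, which counts as about the same, both in electronic energy in the gas phase. Set against B3LYP-D3(BJ)/def2-SVP, ωB97M-V/def2-TZVP//B3LYP-D3(BJ)/def2-SVP lowers the barrier, counted from the minimum at the reactant end of the path, by 1.9 kcal/mol, both in electronic energy in the gas phase.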